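Let's begin at the reactant end of the path, where you have the two partners as drawn. Take the left-hand one: `[CH2:4]=[O+:2][O-:1]`. Three heavy atoms in a chain, do you see? C4 is a methylene carbon, double-bonded to O2; O2 carries a positive formal charge and is bonded to O1, which carries a negative one. Now the other partner, the alkene `CC(C)[C:7](C)=[CH2:5]`. Its double bond joins C5, a methylene end, to C7, and C7 also bears a methyl group and an isopropyl group.

What do these two make? Here is the step as drawn: `[CH2:4]=[O+:2][O-:1].CC(C)[C:7](C)=[CH2:5]>>CC(C)[C@@:7]1(C)[CH2:4][O:2][O:1][CH2:5]1`. As drawn, from left to right, this step is a 1,3-dipolar cycloaddition of a carbonyl oxide to an alkene.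

Compare the two sides with me. The molecule on the right holds a five-membered ring. Walk round it and you meet C7, C4, O2, O1 and C5, and then C7 again. And which bonds are new? Two bonds form: C4-C7 and O1-C5. C4-O2 drops to a single bond, and C7-C5 drops to a single bond. O1 and O2 stay bonded to each other, and neither oxygen has a formal charge on the right. C7 now carries four carbon neighbours: C4, C5, the methyl carbon and the isopropyl carbon. Note that C4 and C5 each end up as a ring methylene group bonded to one oxygen and to C7.

Two conventions for what comes next. What follows is electronic energy at B3LYP-D3(BJ)/def2-SVP in the gas phase wherever nothing else is named, with each barrier counted from the complex of the two partners. By bond order is meant the Wiberg bond order in the IAO basis.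

The shape of this transition state is exo. Where on the path does it lie? The transition state lies at 35% of the stretch of the path in which the bonds change. How high does it stand? In the calculation the step has a 3.3 kcal/mol barrier in electronic energy above the complex of the two partners at B3LYP-D3(BJ)/def2-SVP in the gas phase. Right beside it stands a 5.2 kcal/mol barrier in electronic energy above the complex of the two partners at ωB97M-V/def2-TZVP//B3LYP-D3(BJ)/def2-SVP in the gas phase. How far have the two forming bonds come by then? The two forming bonds have made 22% of their change in bond order at the transition state, on average: by that measure (under 40% early, over 60% late) it is early; where it lies on the way, in per cent of the stretch, is another measure. The path has a single stage.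

Go on along the path and read C4-C7 and O1-C5 once more: at 48% of the stretch of the path in which the bonds change the electronic energy at B3LYP-D3(BJ)/def2-SVP in the gas phase is 2.1 kcal/mol above the complex of the two partners, with C4-C7 at 2.20 Å (bond order 0.39), O1-C5 at 2.26 Å (0.35). Where do C4-C7 and O1-C5 stand toward the close of the stretch? At 98% of that stretch the energy is -44.1 kcal/mol, with C4-C7 at 1.61 Å (bond order 0.93), O1-C5 at 1.61 Å (0.89).

The point at 98% of that stretch is not the path's end: its energy stands 13.0 kcal/mol above the minimum at the product end of the path. The calculation gives a reaction energy in electronic energy between the minima at the two ends of the path at B3LYP-D3(BJ)/def2-SVP in the gas phase that comes to -57.1 kcal/mol.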